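Student: Which bonds change in this step, and what does its barrier tell me about a further step of the same class?

Tutor: Look at which groups sit on the reacting atoms in the drawing: `C[Se@:7](=[O:6])[C:1](C)(C)[CH2:4]CC(F)(F)F>>C[Se:7][OH:6].C[C:1](C)=[CH:4]CC(F)(F)F`.

As drawn, from left to right, this step is a selenoxide syn elimination.

In the reactant, the selenium atom Se7 carries a methyl group, the doubly bonded oxygen O6 and the carbon C1. Besides Se7, C1 carries two methyl groups and C4. C4 holds H4, a second hydrogen and a methylene group, and that methylene group bears the trifluoromethyl group.

Now follow the named atoms. H4 leaves C4 and passes to O6, and the new bond H4-O6 forms. The bond H4-C4 breaks, and C1-Se7 breaks in the same step. C4-C1 rises to a double bond.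

Two products are drawn. In the first, Se7 carries its methyl group and a singly bonded O6, and the former H4 sits on O6. The second is an alkene, with two methyl groups on C1, and with one hydrogen and the chain bearing the trifluoromethyl group on C4.

Nothing was optimised in a solvent model: the gas-phase geometries are kept, and the energy in such a model is computed on them as they are; the barriers told here are electronic energies, all at B3LYP-D3(BJ)/def2-SVP; every barrier is taken from the reactant at its lowest located minimum.

For this step a barrier of 19.0 kcal/mol in a conductor-like polarizable continuum model of acetonitrile stands beside one of 18.9 kcal/mol in the SMD (solvation model based on density) continuum model of acetonitrile, and the shift is -0.1 kcal/mol.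

With 148 steps of this class counted, the shifts centre on a median of -0.4 kcal/mol, with eight of ten inside -0.7 kcal/mol to -0.1 kcal/mol; this step does not belong to those counted and lies at the upper edge of that span.

When a further step of the class is taken up, the barrier in the SMD model of acetonitrile is estimated as the one in the conductor-like model of acetonitrile less 0.4 kcal/mol; the margin on that is 0.3 kcal/mol, the span's greatest distance from the median; what the margin covers is the shift's spread among the counted steps, not a model's error; at 0.3 kcal/mol the margin is over half of the median's 0.4 kcal/mol: the rule says which way the barrier shifts rather than how far.

With this step's own numbers the rule reads 19.0 kcal/mol less 0.4 kcal/mol, or 18.6 kcal/mol, beside 18.9 kcal/mol computed in the SMD model of acetonitrile, so that 0.3 kcal/mol lies between the two, inside the margin; without the 0.4 kcal/mol of the rule the gap is 0.1 kcal/mol, the smaller of the two: here the 0.4 kcal/mol takes the estimate further off. On the same geometries the more reliable ωB97M-V/def2-TZVP puts this step's gas-phase barrier 7.8 kcal/mol higher than B3LYP-D3(BJ)/def2-SVP does.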